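`C[Si](C)(C)[C:8]1=[CH:9][C@@H:3]2[O:2][C:1](=O)[C@H:4]1[CH:5]=[C:6]2Br>>C[Si](C)(C)[c:8]1[cH:9][cH:3][c:6](Br)[cH:5][cH:4]1.O=[C:1]=[O:2]`

`C[Si](C)(C)[C:8]1=[CH:9][C@@H:3]2[O:2][C:1](=O)[C@H:4]1[CH:5]=[CH:6]2>>C[Si](C)(C)[c:8]1[cH:9][cH:3][cH:6][cH:5][cH:4]1.O=[C:1]=[O:2]`

As drawn, from left to right, either reaction is a retro-Diels-Alder loss of carbon dioxide from the bicyclic adduct of a 2-pyrone and an alkyne.

The bromo member and the hydrogen member differ at one position: C6 carries a bromine atom in the bromo member and a hydrogen atom in the hydrogen member. Each reactant is a bicyclic lactone with bridgeheads C3 and C4, joined by three bridges of two atoms each. The first is the ester bridge O2-C1, in which C1 also carries the carbonyl oxygen; the second is the double bond C5-C6; the third is the double bond C8-C9, with a trimethylsilyl group on C8. In both reactions two bonds break, C4-C1 and C3-O2, and none forms as drawn. C1 and O2 depart with the carbonyl oxygen as carbon dioxide, and O2-C1 rises to a double bond. The six carbons C3, C4, C5, C6, C8 and C9 remain as one ring, a benzene ring in the product. The varied position takes part in neither broken bond: C6 is bonded directly to C3, an atom that loses a bond, and so stands next to the reacting atoms. Besides carbon dioxide, the bromo member gives a benzene ring with bromine on C6 and the trimethylsilyl group on C8, para to each other, and the hydrogen member gives trimethylsilylbenzene.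

All barriers here are electronic energies in the gas phase; the zero of both barriers is the reactant at its lowest located minimum; which barrier is the lower is said only for gaps over 1.0 kcal/mol; the geometries come from B3LYP-D3(BJ)/def2-SVP for both levels. The bromo member's barrier stands at 15.3 kcal/mol and the hydrogen member's at 13.9 kcal/mol at B3LYP-D3(BJ)/def2-SVP: the hydrogen member has the lower barrier, by 1.4 kcal/mol. For the bromo member the barrier at B3LYP-D3(BJ)/def2-TZVP is 13.9 kcal/mol, for the hydrogen member it is 12.6 kcal/mol; between the two lies a gap of 1.3 kcal/mol, the hydrogen member being the lower. The barriers move by -1.4 kcal/mol for the bromo member and by -1.3 kcal/mol for the hydrogen member between B3LYP-D3(BJ)/def2-SVP and B3LYP-D3(BJ)/def2-TZVP; the gap between the two, counted as the hydrogen member's barrier less the bromo member's, changes from -1.4 kcal/mol to -1.3 kcal/mol, by 0.1 kcal/mol. Across 329 counted pairs of 247 reactions in this class, the sizes of the moves have these medians: 1.6 kcal/mol for a barrier, 0.2 kcal/mol for a gap; for eight of ten gaps the move is 0.3 kcal/mol or less; of the 129 pairs with a called gap at B3LYP-D3(BJ)/def2-SVP the order is the same at B3LYP-D3(BJ)/def2-TZVP for 111, the other way round for none and too close to call for 18; this pair is among those counted. If a further pair of this class is in question, take the gap at B3LYP-D3(BJ)/def2-SVP as the estimate of the gap at B3LYP-D3(BJ)/def2-TZVP, usually to within 0.3 kcal/mol; a single barrier is another matter: its median move, 1.6 kcal/mol, is at least twice the gap's, 0.2 kcal/mol; what is counted is what the change of level does to a pair's gap, not the error of either level. Worked on this pair: a move of 0.1 kcal/mol, within the allowance of 0.3 kcal/mol; and the order stands: the lower barrier is the hydrogen member's at B3LYP-D3(BJ)/def2-SVP and at B3LYP-D3(BJ)/def2-TZVP.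

How often such an estimate holds was counted on some computed cases of the class; for further cases it may hold less often.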